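`COC(OC)[C:5]1=[CH:2][C:9](=O)[C@H:7]1C>>COC(OC)/[C:5]([CH:2]=[C:9]=O)=[CH:7]/C`

`C[C@@H:7]1[C:9](=O)[CH:2]=[C:5]1c1c(F)c(F)c(F)c(F)c1F>>C/[CH:7]=[C:5](/c1c(F)c(F)c(F)c(F)c1F)[CH:2]=[C:9]=O`

Each of the two reactions drawn here, read from left to right, is an electrocyclic ring opening of a cyclobutenone to a vinylketene.

Both reactants share one frame: a four-membered carbon ring that holds a ketone and one ring double bond. In that ring, C9 carries the carbonyl oxygen, C2 carries a hydrogen and is double-bonded to C5, and C7 carries a hydrogen and a methyl group and is joined to both C5 and C9. The drawn change is common to both members as well. C9-C7 breaks, and no bond forms between atoms that were previously unconnected, so the ring opens to a chain. C2-C5 drops to a single bond. C9-C2 rises to a double bond, and C5-C7 rises to a double bond. In each product, C9 is doubly bonded to both oxygen and C2, forming the ketene unit, while C5 joins that unit by a single bond to C2 and carries the new alkene to C7, which retains its methyl group.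

The one group that is changed sits on C5. In the dimethoxymethyl member, C5 carries a carbon bearing one hydrogen and two methoxy groups. In the pentafluorophenyl member, C5 carries a benzene ring, attached through one ring carbon, with fluorine on each of the other five. C5 is itself a reacting atom: its bonds to C2 and C7 both change, and it stands next to C7, one end of the bond that breaks. The group remains on C5 in the product.

The numbers compared are barriers at B3LYP-D3(BJ)/def2-SVP in the gas phase; one set of geometries, from B3LYP-D3(BJ)/def2-SVP, serves both kinds of energy, and the harmonic frequencies come from there too; for either member a barrier is the height above the reactant at its lowest located minimum; at 1.0 kcal/mol or less a gap counts as too close to call; to get the zero-point-corrected energy, the harmonic vibrations' zero-point energy is added to the electronic energy.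

The dimethoxymethyl member comes to a barrier of 28.5 kcal/mol in electronic energy, the pentafluorophenyl member to one of 30.7 kcal/mol, a gap of 2.2 kcal/mol with the dimethoxymethyl member as the lower.

In the zero-point-corrected energy the barrier is 26.9 kcal/mol for the dimethoxymethyl member and 29.0 kcal/mol for the pentafluorophenyl member: the dimethoxymethyl member has the lower one, by 2.1 kcal/mol.

The barriers move by -1.6 kcal/mol for the dimethoxymethyl member and by -1.7 kcal/mol for the pentafluorophenyl member between electronic energy and the zero-point-corrected energy; the pentafluorophenyl member's barrier less the dimethoxymethyl member's makes a gap of +2.2 kcal/mol before the change and of +2.1 kcal/mol after, a move of 0.1 kcal/mol.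

Taking the counted pairs of the class together, 350 pairs of 307 reactions, by size, the median move is 1.7 kcal/mol for a barrier and 0.1 kcal/mol for a gap, and eight gaps of ten move by 0.2 kcal/mol or less; of the 237 pairs whose gap is called in electronic energy, the order is kept in the zero-point-corrected energy by 230, turned round by none and too close to call for 7; the count holds this pair too.

As for a further pair of this class, what the gap is in electronic energy serves as the estimate in the zero-point-corrected energy, and 0.2 kcal/mol is what eight of ten keep within; a barrier by itself moves by 1.7 kcal/mol in the median, at least twice as far as a gap (0.1 kcal/mol); what is counted is how the change of the kind of energy carries through a pair, not the error of the harmonic treatment.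

Here the gap moves by 0.1 kcal/mol and so lies within the 0.2 kcal/mol that eight of ten keep; the order of the two holds, with the dimethoxymethyl member the lower in electronic energy as in the zero-point-corrected energy.

How often such an estimate holds was counted on some computed cases of the class; for further cases it may hold less often.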